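`O=c1o[cH:7][c:9](F)[cH:6][cH:4]1.c1csc([C:2]#[CH:3])c1`

Two bonds have to be made in this step, C4-C2 and C7-C3: `O=c1o[cH:7][c:9](F)[cH:6][cH:4]1.c1csc([C:2]#[CH:3])c1>>O=C1O[C@@H:7]2[C:9](F)=[CH:6][C@H:4]1[C:2](c1cccs1)=[CH:3]2`. The step drawn here, read from left to right, is a Diels-Alder reaction of a 2-pyrone with an alkyne.

Nothing has to be broken outright; what happens elsewhere is a change of bond type. On the left stands the pyrone, a six-membered ring of five carbons and one oxygen, with a carbonyl group bonded to the ring oxygen. Its two ring double bonds are C4-C6 and C9-C7, joined by the single bond C6-C9. C4 is the ring carbon bonded to the carbonyl carbon, and C7 is the ring carbon bonded to the ring oxygen; each of them carries one hydrogen. Fluorine is attached to C9, an inner carbon of that four-carbon stretch, and C9 takes no new bond. The partner is a terminal alkyne: C3 carries a hydrogen, and C2 carries a thiophene ring, attached through the ring carbon next to sulfur.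

On the right stands a single molecule, a bicyclic lactone. C4-C6 drops to a single bond, and C9-C7 drops to a single bond. C6-C9 rises to a double bond, with the fluorine on C9. C2-C3 is a triple bond in the alkyne and a double bond in the product. A new six-membered carbon ring runs through C4, C6, C9, C7, C3 and C2. C4 and C7 are now bridgeheads, linked by three bridges of two atoms each: C6-C9, C2-C3, and the carbonyl carbon with the ring oxygen.

The geometries come from B3LYP-D3(BJ)/def2-SVP and stay the same at both levels; reaction energies are differences between the separate, relaxed molecules of the two sides; the energies are electronic, in the gas phase. From B3LYP-D3(BJ)/def2-SVP to B3LYP-D3(BJ)/def2-TZVP this step's reaction energy goes from -41.2 kcal/mol to -34.4 kcal/mol: a shift of +6.8 kcal/mol. Within the class, over 389 counted steps, shifts run from +6.3 kcal/mol to +8.0 kcal/mol in eight cases of ten, with a median of +7.0 kcal/mol; among those counted, this step lies inside that span. On a further step of the class, add 7.0 kcal/mol to its reaction energy at B3LYP-D3(BJ)/def2-SVP to estimate the one at B3LYP-D3(BJ)/def2-TZVP, give or take 1.0 kcal/mol, that span's farthest reach from its median; it is the shift's spread that the margin measures: how near either level comes to the true value is another matter. On this step: -41.2 kcal/mol plus 7.0 kcal/mol gives -34.2 kcal/mol; at B3LYP-D3(BJ)/def2-TZVP the calculation gives -34.4 kcal/mol, a gap of 0.2 kcal/mol, inside the margin. On the same geometries the more reliable ωB97M-V/def2-TZVP gives this step a reaction energy of -43.3 kcal/mol.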